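What can be read off the drawings alone? The first partner, `C[C:6](C)=[CH:2][NH2:8]`, has an amino group on C2 and two methyl groups on C6, with a double bond drawn between C6 and C2. The second partner, `O[CH:5]=[CH2:1]`, carries a hydroxyl group on C5 and ends in a methylene group at C1. The product is `[H]/[N:8]=[CH:2]\[C:6](C)(C)[CH:5](O)[CH3:1]`. Comparing the two sides shows what must happen. N8-H8 breaks. C1-H8 forms. C6-C5 forms. C6-C2 drops to a single bond, C5-C1 drops to a single bond, and C2-N8 rises to a double bond. The reacting atoms form a ring of six atoms at the transition state.

What would one make of this with no number at hand? The forecaster reasoned that the nitrogen lone pair enriches C6 and that the hydroxyl group enriches C1. It reasoned that the move of H8 onto C1 should therefore be the natural opening event. Positive charge would then build at C5 beside the oxygen, and only then would C6 be drawn toward C5. The forecaster concluded that N8-H8 would change before C6-C5 and that the path would run in two stages through a single transition state. The forecaster thought that making a quaternary carbon at C6 should raise the cost, and it thought that two such partners would repel each other. Against this, the forecaster argued that a hydrogen on nitrogen should move more easily than one on carbon. The forecaster judged the transition state to be central.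

Before any figure can be trusted, two conventions have to be known. On energies: unless something else is named, an energy here is an electronic energy at B3LYP-D3(BJ)/def2-SVP in the gas phase, and a barrier is counted from the complex of the two partners. On bonding: by bond order is meant the Wiberg bond order in the IAO basis.

Where do the three bonds to be made or broken stand near the reactant end? In the calculation, at 3% of the stretch of the path in which the bonds change the electronic energy at B3LYP-D3(BJ)/def2-SVP in the gas phase is 19.3 kcal/mol above the complex of the two partners, with C1-H8 at 2.00 Å (bond order 0.05), C6-C5 at 2.60 Å (0.05), N8-H8 at 1.02 Å (0.85).

The next thing to ask is where the top of the path lies. According to the computed path, the transition state lies at 32% of the stretch of the path in which the bonds change. How high is it there? The path's own summit is a 37.9 kcal/mol barrier in electronic energy above the complex of the two partners at B3LYP-D3(BJ)/def2-SVP in the gas phase. A second level on the same geometry yields a 42.4 kcal/mol barrier in electronic energy above the complex of the two partners at ωB97M-V/def2-TZVP//B3LYP-D3(BJ)/def2-SVP in the gas phase. On the height, the blind forecast of 32.0 kcal/mol for the barrier in electronic energy above the complex of the two partners at B3LYP-D3(BJ)/def2-SVP in the gas phase lies 5.9 kcal/mol under the calculated value. As to the location of the summit, the blind forecast that the transition state would be central holds: judged by how far the bond changes have come, the transition state is central.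

Beyond the summit, the place of H8 and the gap across the ring are the things to look at. The calculation finds that at 51% of the stretch of the path in which the bonds change the electronic energy at B3LYP-D3(BJ)/def2-SVP in the gas phase is 30.3 kcal/mol above the complex of the two partners, with C1-H8 at 1.12 Å (bond order 0.81), C6-C5 at 2.28 Å (0.51), N8-H8 at 1.71 Å (0.12).

How are the changes spread over the stretch? For the hydrogen's old bond, N8-H8 reaches half of its change at 31% of the stretch of the path in which the bonds change; for the carbon-carbon bond, C6-C5 reaches half of its change at 47% of that stretch. The blind forecast that N8-H8 would change before C6-C5 along the path has the numbers leaning its way: they put N8-H8 ahead, though not by enough on every measure for a firm call. Concerning the number of stages, the forecast that the path would run in two stages does not hold: along the path the bonds change in one stage.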